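What can be read off the drawn structures before any energy is asked for? In `C[C:1](=O)[OH:6]` the carbonyl carbon C1 carries a methyl group, a doubly bonded oxygen and the hydroxyl oxygen O6. In `C=[C:4]=[CH:3]C` the central allene carbon C4 is doubly bonded on one side to a terminal methylene end and on the other to C3, and C3 bears a methyl group and one hydrogen. The product `C=[C:4]([C:1](C)=O)[C@@H:3](C)[OH:6]` has the acetyl carbon on C4 and the hydroxyl group on C3, which is now a stereocentre.

Which bonds must change for that? C1-O6 breaks. C1-C4 forms and O6-C3 forms. C3-C4 drops to a single bond, while the methylene double bond at C4 stays as drawn. At the saddle point the reacting atoms C1, C4, C3 and O6 form a ring of four atoms.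

How high is the barrier of such a step, and how does the answer depend on the level that is asked? A number means nothing until its convention is fixed: energies are given in electronic energy at B3LYP-D3(BJ)/def2-SVP in the gas phase, unless something else is named, and a barrier is counted from the separated molecules. With that settled, the optimised saddle point stands at a barrier in electronic energy above the separated molecules at B3LYP-D3(BJ)/def2-SVP in the gas phase that comes to 53.9 kcal/mol.

What do the other levels say? Single points come next, one level after the other. The calculation finds a barrier in electronic energy above the separated molecules at M06-2X/def2-TZVP//B3LYP-D3(BJ)/def2-SVP in the gas phase that comes to 62.3 kcal/mol. Against the geometry's own level, in electronic energy in the gas phase, the change from B3LYP-D3(BJ)/def2-SVP to M06-2X/def2-TZVP//B3LYP-D3(BJ)/def2-SVP raises the barrier, counted from the separated molecules, by 8.4 kcal/mol. The remaining level yields a barrier in electronic energy above the separated molecules at ωB97M-V/def2-TZVP//B3LYP-D3(BJ)/def2-SVP in the gas phase that comes to 59.1 kcal/mol. How large is this shift? Here, in electronic energy in the gas phase, the change from B3LYP-D3(BJ)/def2-SVP to ωB97M-V/def2-TZVP//B3LYP-D3(BJ)/def2-SVP raises the barrier, counted from the separated molecules, by 5.2 kcal/mol.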